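Notes to self on one cycloaddition, `C/[CH:8]=[CH:6]/[CH:3]=[CH2:5].O=C[CH:1]=[CH2:9]>>C[C@@H:8]1[CH:6]=[CH:3][CH2:5][CH2:9][C@@H:1]1C=O`. Start with what sits on the reacting atoms. The diene `[CH2:5]=[CH:3]/[CH:6]=[CH:8]/C` carries a methyl group on C8, while C5 is a bare methylene end. In the dienophile `[CH2:9]=[CH:1]C=O` the aldehyde group sits on C1, and C9 is again a methylene end. The new bonds are C5-C9 and C8-C1, both closing in the same step. In the product `C[C@@H]1C=CCC[C@@H]1C=O` the methyl group and the aldehyde group stand on neighbouring ring carbons. The reacting atoms form a ring of six atoms at the saddle point, and the path is the endo one, with the aldehyde carbonyl group s-cis to the C1-C9 double bond.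

What would one expect with no computer at hand? The forecaster reasoned that the aldehyde group polarises the dienophile and that the methyl group donates into the diene. It reasoned that this should bring the frontier orbitals closer than in the unsubstituted parent case. The forecaster thought that the methyl group on C8 would give back part of that gain. For the reaction energy, the forecaster argued that two pi bonds are traded for two sigma bonds with one alkene kept, so a strong release of energy was expected.

Convention before any number: energies are given in electronic energy at ωB97M-V/def2-TZVP//B3LYP-D3(BJ)/def2-SVP in the gas phase, unless something else is named, and a barrier is counted from the separated molecules. For this saddle point the calculation gives a barrier of 16.1 kcal/mol in electronic energy above the separated molecules at ωB97M-V/def2-TZVP//B3LYP-D3(BJ)/def2-SVP in the gas phase. On the height of the barrier: the blind forecast of 18.0 kcal/mol for the barrier in electronic energy above the separated molecules at ωB97M-V/def2-TZVP//B3LYP-D3(BJ)/def2-SVP in the gas phase was 1.9 kcal/mol too high, which counts as a hit. The product side comes out with a reaction energy of -42.8 kcal/mol in electronic energy between the separate, relaxed molecules of the two sides at ωB97M-V/def2-TZVP//B3LYP-D3(BJ)/def2-SVP in the gas phase. The blind forecast of -40.0 kcal/mol for the reaction energy in electronic energy between the separate, relaxed molecules of the two sides at ωB97M-V/def2-TZVP//B3LYP-D3(BJ)/def2-SVP in the gas phase was 2.8 kcal/mol too high.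

Now the same saddle point in other kinds of energy. Zero-point energy is the vibrational energy that a molecule keeps even in its lowest state. With it included I get a barrier of 18.4 kcal/mol in electronic energy with zero-point energy above the separated molecules at ωB97M-V/def2-TZVP//B3LYP-D3(BJ)/def2-SVP in the gas phase. The enthalpy version is a barrier of 17.3 kcal/mol in enthalpy above the separated molecules at ωB97M-V/def2-TZVP//B3LYP-D3(BJ)/def2-SVP in the gas phase. Next is free energy, where going from electronic energy to free energy (harmonic, 1 atm) at B3LYP-D3(BJ)/def2-SVP in the gas phase raises the barrier, counted from the separated molecules, by 15.3 kcal/mol. Treating the low modes differently leaves a barrier of 31.6 kcal/mol in free energy (low modes after Grimme, 1 atm) above the separated molecules at ωB97M-V/def2-TZVP//B3LYP-D3(BJ)/def2-SVP in the gas phase. Changing the standard state as well leads to a barrier of 29.8 kcal/mol in free energy (low modes after Grimme, 1 M) above the separated molecules at ωB97M-V/def2-TZVP//B3LYP-D3(BJ)/def2-SVP in the gas phase.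

Finally the level, on unchanged geometries: the barrier in electronic energy above the separated molecules in the gas phase, always with the saddle point and the minima on both sides as optimised at B3LYP-D3(BJ)/def2-SVP, comes to 8.9 kcal/mol at B3LYP-D3(BJ)/def2-SVP, 12.9 kcal/mol at B3LYP-D3(BJ)/def2-TZVP, 14.9 kcal/mol at M06-2X/def2-TZVP, 10.0 kcal/mol at PBE0-D3(BJ)/def2-TZVP and 16.1 kcal/mol at ωB97M-V/def2-TZVP.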